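Two small building blocks go in, and the groups on them are the first thing I look at: the diazo carbon carries a vinyl group and a methyl ester, and the alkyne carries a methyl group on one end and a bromine on the other. The reaction as drawn is `C=C[C:5](C(=O)OC)=[N+:4]=[N-:3].C[C:8]#[C:7]Br>>C=C[C@@:5]1(C(=O)OC)[N:4]=[N:3][C:7](Br)=[C:8]1C`. As drawn, from left to right, this step is a 1,3-dipolar cycloaddition of a diazo compound to an alkyne.

The diazo compound brings three reacting atoms in a chain: C5 is the carbon, N4 the central nitrogen and N3 the terminal nitrogen. As drawn, N4 carries the formal plus charge, N3 carries the formal minus charge, and C5 is double-bonded to N4. C5 has no hydrogen: its two other substituents are the vinyl group and the ester group, attached through its carbonyl carbon. The alkyne brings two reacting atoms, C7 and C8, joined by a triple bond. C7 bears the bromine, C8 bears the methyl group, and neither carries a hydrogen. The two molecules are joined at both ends of each reacting unit. C5 bonds to C8, the methyl-bearing carbon, and N3 bonds to C7, the bromine-bearing carbon. Two bonds form, C5-C8 and N3-C7. C5-N4 drops to a single bond, and C8-C7 goes from a triple to a double bond. The product is a five-membered ring of C5, N4, N3, C7 and C8, with no formal charges left. C5 is now a ring carbon with four different neighbours, the vinyl group, the ester group, N4 and C8, and it is drawn as a single stereocentre. N4 and N3 are joined by a double bond in the ring, C7 keeps its bromine and C8 its methyl group.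

The geometries come from B3LYP-D3(BJ)/def2-SVP; the barriers, electronic energies in the gas phase, count from the separated molecules. From B3LYP/def2-SVP to B3LYP-D3(BJ)/def2-SVP this step's barrier goes from 25.3 kcal/mol to 16.1 kcal/mol: by -9.2 kcal/mol. Eight of ten of the 226 steps of its class computed alike show a move between -9.7 kcal/mol and -6.2 kcal/mol, with a median of -7.9 kcal/mol: this step lies inside that span. In eight of ten or more of these steps the class's median, added to the barrier at B3LYP/def2-SVP, gave the barrier at B3LYP-D3(BJ)/def2-SVP to within 1.8 kcal/mol: on a next step of the class computed alike allow for that much. Held against this step: the sum, 17.4 kcal/mol, lies 1.3 kcal/mol from the barrier at B3LYP-D3(BJ)/def2-SVP, 16.1 kcal/mol: inside the allowance.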